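The question is how high the barrier of this step is, and how that number changes with the kind of energy quoted.

In `COC/[CH:2]=[S+:7]/[O-:3].COC(=O)C[C:6]#[CH:8]>>COC[C@H:2]1[S:7][O:3][CH:8]=[C:6]1CC(=O)OC`, two bonds have to be made, C2-C6 and O3-C8, and C2-S7 drops to a single bond. C6-C8 is drawn as a triple bond on the left and as a double bond on the right. C2 carries a methoxymethyl group, C6 carries a methylene end with the ester group, and C8 carries its hydrogen. The product ring holds five atoms: C2, S7, O3, C8 and C6.

The step drawn here, read from left to right, is a 1,3-dipolar cycloaddition of a sulfine (a thiocarbonyl oxide) to an alkyne.

How high does the saddle point stand above the two separated molecules? What becomes of that figure when zero-point energy enters, then enthalpy, then free energy? What do the treatment of the low modes and the standard state do to it?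

The setting, unless another is named: electronic energy, ωB97M-V/def2-TZVP//B3LYP-D3(BJ)/def2-SVP, the gas phase, with a barrier measured from the separated molecules.

The calculation gives the step a barrier of 19.9 kcal/mol at ωB97M-V/def2-TZVP//B3LYP-D3(BJ)/def2-SVP in the gas phase, in electronic energy, above the separated molecules. The zero-point term comes in next, and the step then shows a barrier of 21.4 kcal/mol at ωB97M-V/def2-TZVP//B3LYP-D3(BJ)/def2-SVP in the gas phase, in electronic energy with zero-point energy, above the separated molecules. At the level of the geometries the same move looks like this: going from electronic energy to electronic energy with zero-point energy at B3LYP-D3(BJ)/def2-SVP in the gas phase raises the barrier, counted from the separated molecules, by 1.5 kcal/mol.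

The enthalpy of activation is the enthalpy of the transition state minus that of the reactants. For this saddle point the computed value is a barrier of 20.6 kcal/mol at ωB97M-V/def2-TZVP//B3LYP-D3(BJ)/def2-SVP in the gas phase, in enthalpy, above the separated molecules. Beside it stands a second comparison: going from electronic energy to enthalpy at B3LYP-D3(BJ)/def2-SVP in the gas phase moves the barrier, counted from the separated molecules, by 0.7 kcal/mol: the two values count as about the same.

The harmonic treatment of the vibrations gives a barrier of 35.7 kcal/mol at ωB97M-V/def2-TZVP//B3LYP-D3(BJ)/def2-SVP in the gas phase, in free energy (harmonic, 1 atm), above the separated molecules. Going from electronic energy to free energy (harmonic, 1 atm) at B3LYP-D3(BJ)/def2-SVP in the gas phase raises the barrier, counted from the separated molecules, by 15.8 kcal/mol.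

Treating the low modes after Grimme brings a barrier of 35.9 kcal/mol at ωB97M-V/def2-TZVP//B3LYP-D3(BJ)/def2-SVP in the gas phase, in free energy (low modes after Grimme, 1 atm), above the separated molecules.

The standard state is the remaining choice. With it changed, the harmonic treatment yields a barrier of 33.8 kcal/mol at ωB97M-V/def2-TZVP//B3LYP-D3(BJ)/def2-SVP in the gas phase, in free energy (harmonic, 1 M), above the separated molecules. The treatment of the low modes yields a barrier of 34.0 kcal/mol at ωB97M-V/def2-TZVP//B3LYP-D3(BJ)/def2-SVP in the gas phase, in free energy (low modes after Grimme, 1 M), above the separated molecules.

Where does the step lead? The step shows a -57.4 kcal/mol reaction energy at B3LYP-D3(BJ)/def2-SVP in the gas phase, in electronic energy, between the minima at the two ends of the path. The step has a -47.8 kcal/mol reaction energy at ωB97M-V/def2-TZVP//B3LYP-D3(BJ)/def2-SVP in the gas phase, in electronic energy, between the minima at the two ends of the path.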